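`[CH2:2]=[O+:8][O-:3].C[C:9]1=[CH:1]CCCC1=O>>C[C@@:9]12C(=O)CCC[C@@H:1]1[O:3][O:8][CH2:2]2`

`[CH2:2]=[O+:8][O-:3].CO[C:9]1=[CH:1]CCCC1=O>>CO[C@@:9]12C(=O)CCC[C@@H:1]1[O:3][O:8][CH2:2]2`

One class holds both reactions shown: taken from left to right as drawn, either one is a 1,3-dipolar cycloaddition of a carbonyl oxide to an alkene.

One group is all that separates the two drawings: the methyl member carries a methyl group on C9, and the methoxy member carries a methoxy group there, joined to C9 through its oxygen. On the left-hand side of each reaction stand two molecules. One is the carbonyl oxide, a three-atom chain with the methylene carbon C2 at one end, the positively charged oxygen O8 in the middle and the negatively charged oxygen O3 at the other end. The other is a six-membered ring ketone with a double bond between C9 and C1, and the ketone carbon is the ring neighbour of C9. On the right-hand side stands one uncharged molecule with two rings: a five-membered ring holding two neighbouring oxygens, fused to the six-membered ketone ring. For both members, C2-C9 and O3-C1 are new bonds. C9-C1 drops to a single bond, and C2-O8 drops to a single bond. The formal charges on O8 and O3 are gone. The changed group sits directly on an atom whose bonds change, on both sides: on the left on a carbon of the double bond, on the right on a ring-fusion carbon.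

Right-hand side less left-hand side, taken between the separate, relaxed molecules of the two sides: that is either member's reaction energy; lower means further towards the negative; at 1.0 kcal/mol or less apart, two reaction energies are too close to call; the level B3LYP-D3(BJ)/def2-SVP and the gas phase are common to the four reaction energies; reactants and products keep the structures optimised at B3LYP-D3(BJ)/def2-SVP, where their harmonic frequencies are computed as well; zero-point correction means adding, for each molecule, the energy that its harmonic vibrations keep at absolute zero.

For the reaction energy in electronic energy the calculation returns -61.8 kcal/mol for the methyl member and -60.2 kcal/mol for the methoxy member, so that the methyl member lies 1.6 kcal/mol lower.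

The methyl member has a reaction energy of -56.8 kcal/mol in the zero-point-corrected energy, the methoxy member one of -55.8 kcal/mol; the two differ by 1.0 kcal/mol: too close to call.

The methoxy member's reaction energy less the methyl member's equals the energy of an exchange on paper, in which the methoxy member's reaction runs forwards and the methyl member's backwards.

From electronic energy to the zero-point-corrected energy, +5.0 kcal/mol is the shift of the methyl member's reaction energy and +4.4 kcal/mol that of the methoxy member's; the difference reads +1.6 kcal/mol in electronic energy and +1.0 kcal/mol in the zero-point-corrected energy and so changes by 0.6 kcal/mol.

From 175 reactions of this class 196 pairs were formed and counted: signs aside, the median is 5.2 kcal/mol for a reaction energy's shift and 0.2 kcal/mol for a difference's change, and 0.4 kcal/mol bounds the change in eight pairs out of ten; for the 136 pairs that can be ranked in electronic energy, the ranking in the zero-point-corrected energy is the same in 130, reversed in none and too close to call in 6; this pair is part of that count.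

On a further pair from this class, the difference in electronic energy serves as the estimate in the zero-point-corrected energy, to within 0.4 kcal/mol eight times out of ten; the ranking is kept in 130 of 136 ranked pairs; single reaction energies are shifted at least twice as much, 5.2 kcal/mol against 0.2 kcal/mol in the median; agreement between the two settings is counted; the accuracy of the harmonic treatment is a separate matter.

This pair: a change of 0.6 kcal/mol in the difference, outside the 0.4 kcal/mol that covers eight pairs in ten; the ranking that can be given in electronic energy, with the methyl member lower, is too close to call in the zero-point-corrected energy.

How often such an estimate holds was counted on some computed cases of the class; for further cases it may hold less often.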